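`C=C[N:8]=[N+:2]=[N-:4].CO[C:9](C)=[CH2:5]`

Notes on one swap. The only change is the group on C9 of the alkene partner: methoxy in `C=C(C)OC`, methylsulfonyl in `C=C(C)S(C)(=O)=O`. The partner they both meet is `C=CN=[N+]=[N-]`. Labelled, the methoxy reaction is drawn as `C=C[N:8]=[N+:2]=[N-:4].CO[C:9](C)=[CH2:5]>>C=C[N:8]1[N:2]=[N:4][C@@:9](C)(OC)[CH2:5]1` and the methylsulfonyl reaction as `C=C[N:8]=[N+:2]=[N-:4].CS(=O)(=O)[C:9](C)=[CH2:5]>>C=C[N:8]1[N:2]=[N:4][C@@:9](C)(S(C)(=O)=O)[CH2:5]1`. Two bonds form, N8-C5 and N4-C9, closing a five-membered ring, and in the same step C5-C9 drops to a single bond, as does N8-N2. Placement matters here: the group sits directly on C9, an atom that gains a bond, and C5, the atom gaining the other new bond, is its neighbour.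

What does the swap do to the barrier? What changes at the transition state, at C9 and at its neighbour?

Energies next, with one convention. Unless the sentence names something else, read every energy as electronic energy at ωB97M-V/def2-TZVP on geometries from B3LYP-D3(BJ)/def2-SVP in the gas phase and every barrier as measured from the separated molecules. For the barrier itself, from the methoxy member to the methylsulfonyl member the barrier in electronic energy above the separated molecules at ωB97M-V/def2-TZVP//B3LYP-D3(BJ)/def2-SVP in the gas phase goes down by 8.7 kcal/mol, from 27.7 kcal/mol to 19.0 kcal/mol. For comparison, the barrier in electronic energy above the separated molecules at B3LYP-D3(BJ)/def2-SVP in the gas phase for the methoxy member, 20.3 kcal/mol, is higher than that for the methylsulfonyl member, 11.7 kcal/mol.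

Now the transition states. By bond order is meant the Wiberg bond order in the IAO basis, by charge the IAO charge, at B3LYP-D3(BJ)/def2-SVP. The transition state is early in both members. Start with the new bonds, N4-C9 at the changed carbon, then N8-C5. Side by side, the two members are about the same in the share of its change in bond order that N8-C5 has made, the share of its change in bond order that N4-C9 has made and the charge on N8, all at the transition state. Within one member, N8-C5 and N4-C9 are about equally far along at the transition state of the methylsulfonyl member.

The charges are where to look next. On C9, where the group sits, the charge on C9 at the transition state of the methylsulfonyl member, -0.22 e, is more negative than that at the transition state of the methoxy member, 0.21 e. Across the forming bond, on N4, the charge on N4 at the transition state of the methoxy member, -0.20 e, is more negative than that at the transition state of the methylsulfonyl member, -0.17 e.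

Where does the step end? The reaction energy in electronic energy between the separate, relaxed molecules of the two sides at ωB97M-V/def2-TZVP//B3LYP-D3(BJ)/def2-SVP in the gas phase for the methoxy member, -30.8 kcal/mol, is higher than that for the methylsulfonyl member, -34.7 kcal/mol.

Back at the ring carbon next to the group, on C5, the charge on C5 at the transition state of the methylsulfonyl member, -0.23 e, is more positive than that at the transition state of the methoxy member, -0.28 e. Does the barrier go along with the charge on C5 here?

In this pair the lower barrier in electronic energy above the separated molecules at ωB97M-V/def2-TZVP//B3LYP-D3(BJ)/def2-SVP in the gas phase goes with the less negative charge on C5 at the transition state.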